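The bonds to be made and broken are read off the labels of `CC[S@@:9](=O)C(C)C.C[C:2](=[O:7])[O:8][OH:3]>>CC[S@@:9](=O)(C(C)C)=[O:3].C[C:2]([OH:7])=[O:8]`. As drawn, from left to right, this step is an oxidation of a sulfoxide to a sulfone by a peracid. The barrier is computed for the neutral sulfoxide and the neutral peracid in the gas phase, so it gives no rate, and this step alone does not show how a sulfoxide compares with its sulfide. In the sulfoxide, S9 carries an ethyl group, an isopropyl group and one oxygen, and the drawing gives it a defined configuration. In the peracid, C2 carries a methyl group, the doubly bonded O7 and the singly bonded O8; O8 is joined to O3, and O3 bears H3. The O3-O8 bond breaks and the S9-O3 bond forms: O3 passes from the peracid to S9. The O3-H3 bond breaks and the H3-O7 bond forms: H3 passes from O3 to O7. The C2-O7 bond drops to a single bond and the O8-C2 bond rises to a double bond. S9 of the sulfone now bears two doubly bonded oxygens, one of them O3, and O7 of the acetic acid bears H3. Counted from the separated molecules: electronic energies, gas phase, geometries from B3LYP-D3(BJ)/def2-SVP throughout. -3.1 kcal/mol: by so much this step's barrier moves from M06-2X/def2-TZVP, 18.8 kcal/mol, to ωB97M-V/def2-TZVP, 15.7 kcal/mol. For that change the class's median is -3.4 kcal/mol over 44 steps computed alike; eight of ten lie between -3.8 kcal/mol and -3.1 kcal/mol; this step lies at the upper edge of that span. For a next step computed alike expect the barrier at ωB97M-V/def2-TZVP within 0.4 kcal/mol of its barrier at M06-2X/def2-TZVP plus the class's median: in the class itself that held for eight of ten or more of the steps. Taken as it is, this step's barrier at M06-2X/def2-TZVP misses the one at ωB97M-V/def2-TZVP by 3.1 kcal/mol; the sum with the median, 15.4 kcal/mol, is 0.3 kcal/mol off, within the allowance. The 44 steps counted include this step.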